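A benzene ring and a fused pair of rings are joined by one single bond in each of two molecules. In compound P, `c1(c(cccc1C)C)C[c:2]1[c:7](-[c:8]2[cH:4]n(C)c(c3[nH]c(C(NCC)=O)[cH:5][c:3]23)=O)[cH:6]ccc1`, the fused pair is a six-membered lactam ring with a methyl group on its nitrogen, sharing an edge with a five-membered pyrrole ring whose carbon next to the ring nitrogen carries an ethyl amide; C8 of the lactam ring is bonded to C7 of the benzene ring. In compound Q, `c1(C#N)cc[c:14]([c:15](-[c:11]2[cH:12]ccc3[c:13]2[cH:18]ccc3)[cH:10]1)[CH2:16]O[C@@H](c1n(C)cnc1)c1cnc(C#N)cc1`, the fused pair is naphthalene, two six-membered carbon rings, and its C11 is bonded to C15 of a benzene ring carrying a nitrile group. The step, each time, is a biaryl-type turn through the plane. In both drawings the benzene ring holds a methylene arm on a carbon beside the axis, and the partner ring belongs to a fused system. OrbMol v2 (a neural network potential) produced both energies and geometries. The drawings part in several places, including these two. The arm of compound P runs directly to a benzene ring with two methyl groups, while the arm of compound Q runs through an ether oxygen to a carbon carrying a methylimidazole ring and a cyanopyridine ring. The ring fused on the flank of the axis is five-membered in compound P and six-membered in compound Q. Around C8-C7 of compound P, C2 bears a methylene carbon, C6 bears a hydrogen, C3 belongs to a fused ring and C4 bears a hydrogen. At the top C3 of compound P faces C6 and C4 faces C2. The hydrogen H5 sits on the pyrrole carbon bonded to C3, and H6 sits on C6. The twist of one ring against the other of compound P moves from about 70° through 0° at the top to about 70°. On the edge where C3 of compound P faces C6, the closest contact at the top is H5···H6 at 1.70 Å. Energies are gas-phase electronic energy, counted from the starting minimum. The turn demands a climb of 14.6 kcal/mol to the saddle point for compound P. The end of compound P lies at 0.2 kcal/mol against the start, which counts as level. Around C15-C11 of compound Q, C10 bears a hydrogen, C14 bears a methylene carbon, C12 bears a hydrogen and C13 belongs to a fused ring. At the top C14 of compound Q faces C12 and C10 faces C13. In both molecules, then, the carbon with the methylene arm meets a hydrogen-bearing carbon, and the fusion carbon meets the other hydrogen-bearing carbon. H16 sits on the methylene carbon, H12 on C12, H10 on C10, and H18 on the carbon of the second ring bonded to C13. At the outset the twist of one ring against the other of compound Q is about 65°, at the top 7°, at the finish about 65°. At the top the dihedral angle C14-C15-C11-C13 of compound Q comes to 170°. On the edge where C14 of compound Q faces C12, the closest contact at the top is H16···H12 at 1.79 Å. Where C10 of compound Q passes C13, the nearest approach is H10···H18 at 1.70 Å. The angle C15-C11-C13 of compound Q is 121° at the outset, 126° at the top and 121° at the finish. At the outset C15-C11 of compound Q is 1.49 Å, at the top 1.51 Å, at the finish 1.49 Å. Here the turn costs a 21.0 kcal/mol barrier for compound Q. A single starting conformer stands behind each barrier. The end of compound Q lies at 0.1 kcal/mol against the start, which counts as level. A single transition state was found in each molecule, and others may exist. Both paths were treated alike, with one calculation applied at every point. The potential imitates ωB97M-V in def2-TZVPD. Set side by side, the two turns pair the same kinds of ring edges. The barrier of compound Q is 6.4 kcal/mol higher than that of compound P. Between the drawings both the arm and the fused ring change. These are different molecules, so a gap in barrier need not come from the axis alone.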